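Start from the drawing: `COC[NH2+:1][BH3-:8].CC/[CH:7]=[N:3]/C>>COC[NH:1][BH2:8].CC[CH2:7][NH:3]C`. As drawn, from left to right, this step is a transfer of two hydrogens from an amine borane to an imine. In the amine borane, N1 carries a methoxymethyl group, joined through its methylene carbon, along with two hydrogens, H1 among them. B8 is bonded to N1 and carries three hydrogens, H8 among them. Formally N1 is positive and B8 is negative. In the imine, C7 carries an ethyl group and one hydrogen, N3 carries a methyl group, and a double bond joins C7 to N3. Two bonds break, H1-N1 and B8-H8, and two form, H1-N3 and H8-C7. H1 passes from N1 to N3. H8 passes from B8 to C7. C7-N3 drops to a single bond. C7 then holds two hydrogens beside its ethyl group, and this chain is a propyl group on N3. N3 holds the propyl group, the methyl group and the former H1. The boron product carries no formal charges, with one hydrogen on N1 and two on B8. The structures are the gas-phase ones throughout, and a solvent model is laid on them in single-point calculations; each barrier stands above the separated molecules; the barriers told here are electronic energies, all at B3LYP-D3(BJ)/def2-SVP. The barrier of this step is 6.3 kcal/mol in the gas phase, 10.4 kcal/mol in a conductor-like polarizable continuum model of toluene, a shift of +4.1 kcal/mol with the change of medium. Among the steps counted for the class, 117 in all, the median of the shifts is +5.2 kcal/mol, and +3.7 kcal/mol to +6.1 kcal/mol is the span of eight in ten; this step is one of the counted; it lies within that span. When a further step of the class is taken up, add 5.2 kcal/mol to the value in the gas phase, and the result estimates that step's barrier in the conductor-like model of toluene, in most cases within 1.5 kcal/mol (so far does the span reach from its median); the margin is as wide as the shift scatters in the class and says nothing of a model's accuracy. Taking this step as the case, 6.3 kcal/mol plus 5.2 kcal/mol is 11.5 kcal/mol; the barrier computed in the conductor-like model of toluene is 10.4 kcal/mol; the gap, 1.1 kcal/mol, lies inside the margin; with nothing added the gap would be 4.1 kcal/mol.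

How often such an estimate holds was counted on some computed cases of the class; for further cases it may hold less often.

This step's gas-phase barrier is better taken from ωB97M-V/def2-TZVP, which on the same geometries gives 13.8 kcal/mol.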